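On seeing `N#CC[N:5]=[N+:2]=[N-:7].CO[C:6]1=[CH:3]CCC1=O>>CO[C@@:6]12C(=O)CC[C@@H:3]1[N:5](CC#N)[N:2]=[N:7]2`, the forecaster thought that the azide should add across the carbon-carbon double bond of the ring. As drawn, from left to right, this step is a 1,3-dipolar cycloaddition of an azide to an alkene. Partner A is `N#CC[N:5]=[N+:2]=[N-:7]`, which bears N2, N5 and N7, and partner B is `CO[C:6]1=[CH:3]CCC1=O`, which bears C3 and C6. N5 carries the cyanomethyl group and N7 is the terminal nitrogen of the chain. C6 carries the methoxy group and is bonded to the ketone carbon, while C3 bears one hydrogen. Two bonds form, N5-C3 and N7-C6. On the product side, N5, N2, N7, C6 and C3 make up a new ring of five atoms.

The forecaster reasoned that the ketone would pull electron density away from C3. It also reasoned that the methoxy group on C6 would push density toward that same carbon. The forecaster concluded that this push and pull would partly cancel. The two forming bonds were therefore expected to be close in length. N7-C6 was expected to be slightly the shorter of the two, since the forecaster mistook the terminal nitrogen for the end with the greater nucleophilic drive, which in an azide is the substituted nitrogen. The forecaster pictured a central transition state. The cyano group was expected to make the azide a more electrophilic dipole, and that should lower the barrier relative to a plain alkyl azide.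

The calculation now takes up these questions in turn, beginning with the character of the path. The path runs in one stage. Here the level is M06-2X/def2-TZVP//B3LYP-D3(BJ)/def2-SVP in the gas phase, energies are told in electronic energy and a barrier is measured from the separated molecules, save where something else is named. The step as a whole carries a reaction energy that comes to -22.1 kcal/mol in electronic energy between the separate, relaxed molecules of the two sides at M06-2X/def2-TZVP//B3LYP-D3(BJ)/def2-SVP in the gas phase. The climb to the saddle point appears in the calculation as a barrier that comes to 12.3 kcal/mol in electronic energy above the separated molecules at B3LYP-D3(BJ)/def2-SVP in the gas phase. A second evaluation of the same structure yields a barrier that comes to 23.5 kcal/mol in electronic energy above the separated molecules at M06-2X/def2-TZVP//B3LYP-D3(BJ)/def2-SVP in the gas phase. The blind forecast of 22.0 kcal/mol for the barrier in electronic energy above the separated molecules at M06-2X/def2-TZVP//B3LYP-D3(BJ)/def2-SVP in the gas phase lies 1.5 kcal/mol under the calculated value and counts as a hit.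

The energy spent on deforming the partners comes next. The electronic distortion energy of partner B at B3LYP-D3(BJ)/def2-SVP in the gas phase, 8.4 kcal/mol, is smaller than that of partner A, 22.1 kcal/mol. The contact between them contributes an electronic interaction energy of -18.3 kcal/mol between the two distorted partners at the transition state at B3LYP-D3(BJ)/def2-SVP in the gas phase.

Geometry is the next question, and the product fixes the scale, with N5-C3 measuring 1.47 Å at the product end of the path and N7-C6 measuring 1.48 Å. At the saddle point, the optimised structure has N5-C3 measuring 2.04 Å at the transition state. The forecast of 2.28 Å for N5-C3 is 0.24 Å longer than the calculated value. The other new bond comes out with N7-C6 measuring 2.32 Å. The forecast of 2.20 Å for N7-C6 is 0.12 Å shorter than the calculated value and counts as a hit. However, the guess that N7-C6 would be the shorter of the two forming bonds does not hold.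

Electronic structure offers a further view of the same point. The charges are IAO charges and the bond orders are of Wiberg's kind, in the IAO basis, at B3LYP-D3(BJ)/def2-SVP. The bond order of N5-C3 at the transition state, 0.38, is larger than that of N7-C6, 0.26. Within the two partners, the calculation records a bond order of 1.36 for N5-N2 at the transition state, a bond order of 2.11 for N2-N7 and a bond order of 1.36 for C3-C6. Across the gap, partner A has taken up 0.09 e of charge at the transition state, and partner B has given up 0.09 e of charge at the transition state.

How far have the new bonds come? N5-C3 stands at 40% of its change in bond order at the transition state, and N7-C6 stands at 27% of its change in bond order. On average the two forming bonds stand at 34% of their change in bond order. The blind forecast that the transition state would be central does not hold: the saddle point is early.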